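Start with what sits on the reacting atoms, because that is what a chemist planning this step sees. The first molecule is `C[C:2]#[N+:8][CH2-:6]`. Its C2 carries a methyl group and a triple bond to N8, and N8 carries the methylene end C6. As drawn, N8 has the positive charge and C6 the negative one. The second molecule is `CC(=O)OC[C:1]#[C:4]C`. C1 and C4 are its two alkyne carbons. C4 carries a methyl group. C1 carries a methylene group tied through oxygen to an ester group, so that oxygen sits one carbon away from C1. Neither C1 nor C4 has a hydrogen on it.

The product as drawn is `CC(=O)OC[C:1]1=[C:4](C)[CH2:6][N:8]=[C:2]1C`. The step drawn here, read from left to right, is a 1,3-dipolar cycloaddition of a nitrile ylide to an alkyne.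

Two bonds form: C2-C1 and C6-C4. The product holds a five-membered ring. Walking round it from C1, you meet C4, C6, N8 and C2, and then C1 again. C1-C4, a triple bond in the alkyne, is drawn as a double bond in the ring, with the methyl group still on C4 and the ester side chain still on C1; C2-N8 likewise goes from a triple bond to a double bond. C6 is now a ring methylene between C4 and N8, and C2 keeps its methyl group.

That leaves the practical matters open: where on the path the transition state sits, and what it costs to get there. For the numbers that come, barriers are counted from the complex of the two partners; unless something else is named they are given in electronic energy, in the gas phase, at B3LYP-D3(BJ)/def2-SVP. Also, by bond order is meant the Wiberg bond order in the IAO basis.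

Along the path, look at C2-C1 and C6-C4. 25% into the stretch of the path in which the bonds change, the electronic energy at B3LYP-D3(BJ)/def2-SVP in the gas phase stands at 13.5 kcal/mol above the complex of the two partners; C2-C1 is 2.50 Å long (bond order 0.16), C6-C4 is 2.52 Å long (0.18).

Where does the transition state lie? The transition state comes at 28% of the stretch of the path in which the bonds change.

How far have the bond changes come there? Judged by how far the bond changes have come at the transition state, 19% on average (under 40% early, over 60% late), the transition state is early; the per cent of the stretch says where it lies on the way, which is another measure.

How high is the barrier? The calculation gives a 13.6 kcal/mol barrier in electronic energy above the complex of the two partners at B3LYP-D3(BJ)/def2-SVP in the gas phase. Beside it stands a 13.6 kcal/mol barrier in electronic energy above the complex of the two partners at ωB97M-V/def2-TZVP//B3LYP-D3(BJ)/def2-SVP in the gas phase.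

The path runs in one stage.

Back to C2-C1 and C6-C4, the two new bonds of the ring. 99% into the stretch of the path in which the bonds change, the electronic energy at B3LYP-D3(BJ)/def2-SVP in the gas phase stands at 60.4 kcal/mol below the complex of the two partners; C2-C1 is 1.65 Å long (bond order 0.98), C6-C4 is 1.53 Å long (0.99). The point at 99% of that stretch is not the path's end: its energy stands 25.9 kcal/mol above the minimum at the product end of the path. In the calculation the step has a -86.3 kcal/mol reaction energy in electronic energy between the minima at the two ends of the path at B3LYP-D3(BJ)/def2-SVP in the gas phase.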